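`C[C:7]#[N+:3][S-:6].CCO[CH:1]=[C:9](C)C>>CCO[C@@H:1]1[S:6][N:3]=[C:7](C)[C:9]1(C)C`

`C[C:7]#[N+:3][S-:6].C[C:9](C)=[CH:1]CC#N>>C[C:7]1=[N:3][S:6][C@H:1](CC#N)[C:9]1(C)C`

Read from left to right, both reactions drawn here are of one class: each is a 1,3-dipolar cycloaddition of a nitrile sulfide to an alkene.

The single change between the two structures is the group on C1 of the alkene. The ethoxy member has an ethoxy group there, joined through its oxygen; the cyanomethyl member has a cyanomethyl group there, joined through its methylene carbon, which carries the cyano group. In both members the nitrile sulfide is a chain of C7, N3 and S6, with a methyl group on C7, a formal plus charge on N3 and a formal minus charge on S6. In both, the alkene has a double bond between C1 and C9, with a hydrogen beside the varied group on C1 and two methyl groups on C9. Two bonds form in each reaction: C7-C9 and S6-C1. No bond breaks outright. C9-C1 drops to a single bond, and C7-N3, drawn triple in the nitrile sulfide, is drawn double in the product. The varied group stands directly on a reacting atom: C1 is the carbon that takes the new bond to S6. Each product is a five-membered ring of one sulfur, one nitrogen and three carbons, and the ring keeps the ethoxy group or the cyanomethyl group on the carbon bonded to sulfur.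

One set of geometries, from B3LYP-D3(BJ)/def2-SVP, serves both kinds of energy, and the harmonic frequencies come from there too; no lower barrier is named where the two lie within 1.0 kcal/mol; either member's barrier starts from the separated molecules; the level B3LYP-D3(BJ)/def2-SVP and the gas phase hold for every barrier here; a zero-point-corrected energy holds the electronic energy and the zero-point energy of the harmonic vibrations.

In electronic energy the calculation gives 5.3 kcal/mol for the ethoxy member and 7.2 kcal/mol for the cyanomethyl member: the two lie 1.9 kcal/mol apart, and the ethoxy member has the lower barrier.

The barriers in the zero-point-corrected energy are 6.6 kcal/mol for the ethoxy member and 8.5 kcal/mol for the cyanomethyl member: the two lie 1.9 kcal/mol apart, and the ethoxy member has the lower barrier.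

With the change of the kind of energy the ethoxy member's barrier moves by +1.3 kcal/mol and the cyanomethyl member's by +1.3 kcal/mol; the gap, the cyanomethyl member's barrier less the ethoxy member's, stays at +1.9 kcal/mol: no move, to the tenth.

Across 522 counted pairs of 364 reactions in this class, a single barrier moves by a median of 1.1 kcal/mol, the gap of a pair by a median of 0.1 kcal/mol, signs left aside; eight of ten gaps keep within 0.3 kcal/mol; where the gap is called in electronic energy, in 284 pairs, the order holds in the zero-point-corrected energy in 270, turns in none and is too close to call in 14; the count holds this pair too.

As for a further pair of this class, the gap in electronic energy stands for the gap in the zero-point-corrected energy, give or take 0.3 kcal/mol in eight cases of ten; the barriers themselves move at least twice as far: 1.1 kcal/mol in the median against 0.1 kcal/mol; these numbers are on the change of the kind of energy alone, not on how true the harmonic treatment is.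

Worked on this pair: a move of 0.0 kcal/mol, within the 0.3 kcal/mol that eight of ten keep; the pair's order holds: the ethoxy member has the lower barrier in electronic energy and in the zero-point-corrected energy.

How often such an estimate holds was counted on some computed cases of the class; for further cases it may hold less often.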